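Student: Which bonds have to be made and which broken in `[CH:3]#[N+:4][NH-:9].CC(=O)C1=CC(=O)[CH:5]=[CH:7]C1=O>>CC(=O)C1=CC(=O)[C@@H:5]2[CH:3]=[N:4][NH:9][C@@H:7]2C1=O`?

Tutor: Two bonds have to be made, C3-C5 and N9-C7, while C3-N4 drops to a double bond and C5-C7 drops to a single bond. As drawn, from left to right, this step is a 1,3-dipolar cycloaddition of a nitrile imine to an alkene. The left-hand molecule is a chain of three heavy atoms: C3, a carbon with one hydrogen, is triple-bonded to N4, which bears a formal plus charge, and N4 is joined to N9, which has one hydrogen and a formal minus charge. Its partner is an acetyl-substituted benzoquinone, a six-membered ring with two ring carbonyl groups. C5 and C7 are the two carbons of the ring double bond that carries no acetyl group, each with one hydrogen and each beside a ring carbonyl carbon. The carbonyl carbon beside C7 is the one bonded to the acetyl-bearing ring carbon. The product is a fused bicycle: a new five-membered ring of C3, N4, N9, C7 and C5 shares the C5-C7 edge with the six-membered ring. In that ring C3 carries one hydrogen and a double bond to N4, N9 carries one hydrogen, and C5 and C7 are both drawn as stereocentres.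

A reaction energy is the difference between the separate, relaxed molecules of the two sides; both levels are run on one set of geometries, from B3LYP-D3(BJ)/def2-SVP; the energies are electronic, in the gas phase. The reaction energy of this step is -58.0 kcal/mol at B3LYP-D3(BJ)/def2-SVP, -64.3 kcal/mol at ωB97M-V/def2-TZVP; the shift is -6.3 kcal/mol. Among the 323 steps counted for this class, the shift has its median at -5.1 kcal/mol; -6.4 kcal/mol to -2.9 kcal/mol holds eight of ten; this step is among those counted and lies inside that span. Given a further step of the class, the class's rule gives that step's reaction energy at ωB97M-V/def2-TZVP as the one at B3LYP-D3(BJ)/def2-SVP less 5.1 kcal/mol, usually to within 2.2 kcal/mol, that span's farthest reach from its median; it is the shift's spread that the margin measures: how near either level comes to the true value is another matter. On this step: -58.0 kcal/mol less 5.1 kcal/mol gives -63.1 kcal/mol, where ωB97M-V/def2-TZVP gives -64.3 kcal/mol, a gap of 1.2 kcal/mol, inside the margin.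

How often such an estimate holds was counted on some computed cases of the class; for further cases it may hold less often.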